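On the five-membered ring of `CC(=O)N[c:8]1o[cH:6][cH:1][cH:7]1`, a furan, C8 carries the nitrogen of an acetamido group and is bonded to the ring oxygen. C6 is also bonded to that oxygen and carries one hydrogen, and C7 and C1 lie between C8 and C6, each with one hydrogen. The second reactant, `N#C[C:9](C#N)=[CH2:4]`, is an alkene with two cyano groups on C9 and a methylene end at C4. The product side shows one molecule, `CC(=O)N[C@@:8]12O[C@@H:6]([CH:1]=[CH:7]1)[C:9](C#N)(C#N)[CH2:4]2`. As drawn, from left to right, this step is a Diels-Alder reaction.

The four ring carbons C8, C7, C1 and C6 make up the diene, and C4 and C9 are the alkene carbons that it takes up. The new bonds on the product side are C8-C4 and C6-C9, so the methylene end is joined to the carbon with the acetamido group, and the carbon with the two cyano groups is joined to the ring carbon with one hydrogen. No bond breaks as drawn. C8-C7 drops to a single bond, C1-C6 drops to a single bond, and C4-C9 drops to a single bond, whereas C7-C1 rises to a double bond. The six carbons C8, C7, C1, C6, C9 and C4 form a ring in the product, and the oxygen of the furan bridges C8 and C6. In the product, C8 is bonded to nitrogen, oxygen, C7 and C4, and C6 to oxygen, hydrogen, C1 and C9. Both C8 and C6 are drawn as stereocentres.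

The geometries come from B3LYP-D3(BJ)/def2-SVP and stay the same at both levels; all energies are electronic energies in the gas phase; a reaction energy is the difference between the separate, relaxed molecules of the two sides. From B3LYP-D3(BJ)/def2-SVP to B3LYP-D3(BJ)/def2-TZVP this step's reaction energy goes from -8.0 kcal/mol to -3.9 kcal/mol: the reaction energy shifts by +4.1 kcal/mol. Within the class, over 4,069 counted steps, the shift has its median at +7.6 kcal/mol; +5.0 kcal/mol to +8.9 kcal/mol holds eight of ten; among those counted, this step lies under that span. Given a further step of the class, add 7.6 kcal/mol to its reaction energy at B3LYP-D3(BJ)/def2-SVP to estimate the one at B3LYP-D3(BJ)/def2-TZVP, usually to within 2.6 kcal/mol (how far that span reaches from its median); what the margin covers is the shift's spread among the counted steps, not the error of either level. Applied to this step, the rule turns -8.0 kcal/mol into -0.4 kcal/mol (plus 7.6 kcal/mol), against -3.9 kcal/mol at B3LYP-D3(BJ)/def2-TZVP; the two values lie 3.5 kcal/mol apart, outside the margin.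

How often such an estimate holds was counted on some computed cases of the class; for further cases it may hold less often.

On the same geometries the more reliable ωB97M-V/def2-TZVP gives this step a reaction energy of -15.0 kcal/mol.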